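How high is the climb that opens this four-membered ring? We put the step on the board: `C[C:3]1=[CH:8][C@H:1](Br)[O:2]1>>C[C:3](/[CH:8]=[CH:1]\Br)=[O:2]`. On the left we read a ring of O2, C3, C8 and C1. C3 carries the methyl group and a double bond to C8, C1 carries the bromine and one hydrogen, and O2 joins C1 to C3. On the right the ring is gone: we have an open chain with the methyl group and O2 on C3 and the bromine on C1 at the other end.

As drawn, from left to right, this step is a four-electron ring opening of a 2H-oxete.

We go round the ring bond by bond. One bond breaks, O2-C1. O2-C3 rises to a double bond, C8-C1 rises to a double bond, and C3-C8 drops to a single bond. So both reacting ends of the breaking bond matter to us: O2, and C1 with its bromine. How long is O2-C1 at the transition state? How far have the other three bonds moved by then? And where between the two ends of the path does that point lie?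

We need our terms on the board: bond orders are Wiberg bond orders in the IAO basis and charges are IAO charges, at B3LYP-D3(BJ)/def2-SVP. The optimised structures have O2-C1 measuring 1.45 Å at the reactant end of the path and O2-C1 measuring 2.05 Å at the transition state. On the oxygen side of the ring we read an O2-C1 bond order of 0.48 and an O2-C3 bond order of 1.41. Along the carbons we read a C8-C1 bond order of 1.34 and a C3-C8 bond order of 1.38. O2-C1 has covered 52% of the way to its product bond order. This is a central transition state. Along the path the bonds change in one stage.

What happens to the charges on the two ends of the breaking bond? For O2 we have a charge of -0.37 e on O2 at the reactant end of the path and then a charge of -0.42 e on O2 at the transition state. For C1 we have a charge of 0.07 e on C1 at the reactant end of the path and then a charge of 0.02 e on C1 at the transition state.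

Now we come back to our opening question. Energies are given in electronic energy at ωB97M-V/def2-TZVP//B3LYP-D3(BJ)/def2-SVP in the gas phase, unless something else is named, and a barrier is counted from the minimum at the reactant end of the path. For this ring opening the calculation gives a 35.7 kcal/mol barrier in electronic energy above the minimum at the reactant end of the path at ωB97M-V/def2-TZVP//B3LYP-D3(BJ)/def2-SVP in the gas phase. And where does the step end? We close the path with a reaction energy of -19.9 kcal/mol in electronic energy between the minima at the two ends of the path at ωB97M-V/def2-TZVP//B3LYP-D3(BJ)/def2-SVP in the gas phase.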